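The forecaster had the drawn structures and the list of bonds that change, along with the level and the medium; it had no energy, no length and no charge from the calculation. The reaction as drawn is `COC[C:5](=[O:8])[C@:4](C)([CH3:2])[O-:3]>>COC[C@@:5]([O-:8])([C:4](C)=[O:3])[CH3:2]`. The step drawn here, read from left to right, is an alpha-ketol rearrangement of an alkoxide, a carbon group passing from the carbinol carbon to the carbonyl carbon.

A reader can check what the drawing offers. On the left, C4 bears the negatively charged oxygen O3, two methyl groups and C5, and one of those methyl groups is C2. C5 bears the carbonyl oxygen O8 and the methoxymethyl group. On the right, C2 is bonded to C5, O8 carries the negative charge, and O3 is a ketone oxygen. In the drawing C2-C5 forms and C4-C2 breaks, O3-C4 rises to a double bond, and C5-O8 drops to a single bond. Both sides are tertiary alkoxides beside a ketone.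

Three things have to be settled: how high the barrier stands, how long the two changing bonds are at the transition state, and where along the path that transition state lies. The forecaster reasoned that the negatively charged O3 would push electrons into C4-C2 as C2 slid across to C5. It judged a methyl group to be a poor migrating group, since it could not delocalize the bridging charge. It expected the alkoxide push to keep the barrier below that of a neutral rearrangement. The forecaster judged the barrier from these two opposing effects. The forecaster thought the two ends nearly equivalent, and it reasoned that the methoxymethyl group would change little. It expected the transition state to sit roughly in the middle of the path. The forecaster pictured the methyl group shared between C4 and C5, and it expected both partial bonds to have similar lengths. It expected C2-C5 to be slightly longer than C4-C2.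

What does the calculation say to each of these? Each energy needs its terms stated, and what follows is free energy (low modes after Grimme, 1 M) at M06-2X/def2-TZVP on geometries from B3LYP-D3(BJ)/ma-def2-SVP (with p functions on hydrogen) in a conductor-like polarizable continuum model of water wherever nothing else is named, with each barrier counted from the minimum at the reactant end of the path; the geometries were optimised in that medium too. How many stages has the path? The path has a single stage. How do the two ends compare with each other? The step carries a reaction energy in free energy (low modes after Grimme, 1 M) between the minima at the two ends of the path at M06-2X/def2-TZVP//B3LYP-D3(BJ)/ma-def2-SVP (with p functions on hydrogen) in a conductor-like polarizable continuum model of water that comes to -0.1 kcal/mol. And what does the climb cost? The calculation gives a barrier of 22.2 kcal/mol in free energy (low modes after Grimme, 1 M) above the minimum at the reactant end of the path at M06-2X/def2-TZVP//B3LYP-D3(BJ)/ma-def2-SVP (with p functions on hydrogen) in a conductor-like polarizable continuum model of water. The blind forecast of 21.0 kcal/mol for the barrier in free energy (low modes after Grimme, 1 M) above the minimum at the reactant end of the path at M06-2X/def2-TZVP//B3LYP-D3(BJ)/ma-def2-SVP (with p functions on hydrogen) in a conductor-like polarizable continuum model of water was 1.2 kcal/mol too low, which counts as a hit.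

The geometry is the next thing to check. What has to be known is where C2 stands between its old partner and its new one at the saddle point. The path opens with C4-C2 at 1.54 Å at the reactant end of the path and reaches C4-C2 at 2.11 Å at the transition state. The forecast of 2.05 Å for C4-C2 was 0.06 Å too short, which counts as a hit. For the bond that forms, the product end has C2-C5 at 1.54 Å at the product end of the path, and the saddle point has C2-C5 at 2.12 Å at the transition state. The forecast of 2.10 Å for C2-C5 was 0.02 Å too short, which counts as a hit.

Lengths say where the atoms are. What of the electrons? That takes a measure of bonding, and the charges are IAO charges and the bond orders are of Wiberg's kind, in the IAO basis, at B3LYP-D3(BJ)/ma-def2-SVP (with p functions on hydrogen). The migrating carbon shows a C2-C5 bond order of 0.36 at the transition state and a C4-C2 bond order of 0.37. The carbon-oxygen bonds on either side show an O3-C4 bond order of 1.44 and a C5-O8 bond order of 1.47.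

What happens to the charge on the three carbons involved? The migrating carbon starts with -0.41 e on C2 at the reactant end of the path and shows -0.51 e on C2 at the transition state. The carbinol carbon starts with 0.23 e on C4 at the reactant end of the path and shows 0.31 e on C4 at the transition state. The carbonyl carbon starts with 0.36 e on C5 at the reactant end of the path and shows 0.29 e on C5 at the transition state.

How far along are the two bonds that the drawing changes? C2-C5 has covered 37% of the way to its product bond order, and C4-C2 has covered 62% of the way to its product bond order. On average the two forming and breaking bonds stand at 49% of their change in bond order, with a synchronicity of 0.74 at the transition state. Where, then, does the saddle point lie on the path? The blind forecast that the transition state would be central holds: this is a central transition state.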